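`C[N:4]([SiH3:6])[C:3](c1cc(F)cc(F)c1)=[O:8]`

A: Start at C3. It carries a phenyl ring with two fluorine atoms, a double bond to O8 and a single bond to N4. N4 in turn bears a methyl group and the silyl group, whose silicon is Si6, with three hydrogens on it.

B: So Si6 is bonded to N4, and O8 has C3 as its one neighbour. What does the other side look like?

A: The reaction as drawn is `C[N:4]([SiH3:6])[C:3](c1cc(F)cc(F)c1)=[O:8]>>C/[N:4]=[C:3](\c1cc(F)cc(F)c1)[O:8][SiH3:6]`. On the right Si6 sits on O8, and N4 has the methyl group and C3 as its two neighbours.

B: O8 goes from one neighbour to two, then, and N4 goes from three neighbours to two. Si6 has three hydrogens and one other atom on both sides. Which bonds have to change?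

A: Si6-O8 forms and Si6-N4 breaks. N4-C3 rises to a double bond and C3-O8 drops to a single bond. The ring on C3 and the methyl group on N4 stand the same way on both sides of the drawing. The step drawn here, read from left to right, is a 1,3-shift of a silyl group from nitrogen to oxygen.

B: Then let us follow the path from the reactant end. In what terms do we count?

A: The level is B3LYP-D3(BJ)/def2-SVP in the gas phase and the energies are given in electronic energy, unless something else is named; a barrier is counted from the minimum at the reactant end of the path. The bond orders are of Wiberg's kind, in the IAO basis.

B: Take Si6 and its contacts to O8 and N4.

A: 25% into the stretch of the path in which the bonds change, the electronic energy at B3LYP-D3(BJ)/def2-SVP in the gas phase stands at 6.0 kcal/mol above the minimum at the reactant end of the path; Si6-O8 is 2.13 Å long (bond order 0.24), Si6-N4 is 1.87 Å long (0.69).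

B: How high is the barrier on this path?

A: The calculation finds a barrier of 12.2 kcal/mol in electronic energy above the minimum at the reactant end of the path at B3LYP-D3(BJ)/def2-SVP in the gas phase. Beside it stands a barrier of 10.6 kcal/mol in electronic energy above the minimum at the reactant end of the path at ωB97M-V/def2-TZVP//B3LYP-D3(BJ)/def2-SVP in the gas phase.

B: Where on the way does the transition state lie?

A: The transition state lies at 48% of the stretch of the path in which the bonds change.

B: And how much of the change in bond order has been made at that saddle point?

A: The two forming and breaking bonds have made 53% of their change in bond order at the transition state, on average: by that measure (under 40% early, over 60% late) it is central; where it lies on the way, in per cent of the stretch, is another measure.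

B: Back to Si6, past the top of the path. What do Si6-O8 and Si6-N4 look like towards the close of the stretch?

A: 98% into the stretch of the path in which the bonds change, the electronic energy at B3LYP-D3(BJ)/def2-SVP in the gas phase stands at 5.9 kcal/mol above the minimum at the reactant end of the path; Si6-O8 is 1.74 Å long (bond order 0.70), Si6-N4 is 2.54 Å long (0.13). For the step as drawn, the computed value is a reaction energy of 4.6 kcal/mol in electronic energy between the minima at the two ends of the path at B3LYP-D3(BJ)/def2-SVP in the gas phase.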